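`Br[c:2]1o[cH:1][cH:8][cH:7]1.C=C[CH:3]=[O:5]`

Bonds to start with. C2-C3 forms and C1-O5 forms. That is all that has to be made, and as drawn nothing is cut outright.

I look at the two molecules. One is `Br[c:2]1o[cH:1][cH:8][cH:7]1`, a ring of five atoms with bromine on C2 and a ring oxygen between C2 and C1. The other is `C=C[CH:3]=[O:5]`, where C3 carries a vinyl group and is doubly bonded to O5. The vinyl group stays as it is. The carbonyl group is what reacts.

Now the bookkeeping. C2-C7 drops to a single bond. C8-C1 drops to a single bond. C7-C8 rises to a double bond. C3-O5 drops to a single bond. I end at `C=C[C@H:3]1[C@@:2]2(Br)O[C@H:1]([CH:8]=[CH:7]2)[O:5]1`, a bicycle in which the old ring oxygen bridges C2 and C1.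

At the saddle point the reacting atoms C2, C7, C8, C1, O5 and C3 form a ring of six atoms, and the approach is exo. The geometry of this saddle point, and of the minima on both sides, was optimised at B3LYP-D3(BJ)/def2-SVP in the gas phase. Every other level is a single point on those geometries.

What is open? How high is the barrier? How many kilocalories does the number shift when I change the level? Which way does each shift go?

I need a convention before any energy: energies are given in electronic energy at B3LYP-D3(BJ)/def2-SVP in the gas phase, unless something else is named, and a barrier is counted from the separated molecules.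

I take the shifts in the order of the names. I start by leaving out the dispersion term while keeping all else: in electronic energy in the gas phase, the change from B3LYP-D3(BJ)/def2-SVP to B3LYP/def2-SVP//B3LYP-D3(BJ)/def2-SVP raises the barrier, counted from the separated molecules, by 7.4 kcal/mol. Next I swap to the other hybrid with the same basis set: in electronic energy in the gas phase, the change from B3LYP-D3(BJ)/def2-SVP to PBE0-D3(BJ)/def2-SVP//B3LYP-D3(BJ)/def2-SVP lowers the barrier, counted from the separated molecules, by 3.9 kcal/mol. Then that hybrid with the triple-zeta basis set: in electronic energy in the gas phase, the change from B3LYP-D3(BJ)/def2-SVP to PBE0-D3(BJ)/def2-TZVP//B3LYP-D3(BJ)/def2-SVP lowers the barrier, counted from the separated molecules, by 1.5 kcal/mol. The remaining level also has the triple-zeta basis set: in electronic energy in the gas phase, the change from B3LYP-D3(BJ)/def2-SVP to ωB97M-V/def2-TZVP//B3LYP-D3(BJ)/def2-SVP raises the barrier, counted from the separated molecules, by 1.1 kcal/mol.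

Now the barriers themselves, in the same order. To set them side by side: with the saddle point and the minima on both sides kept as optimised at B3LYP-D3(BJ)/def2-SVP, the barrier in electronic energy above the separated molecules in the gas phase comes to 25.0 kcal/mol at B3LYP-D3(BJ)/def2-SVP, 32.4 kcal/mol at B3LYP/def2-SVP, 21.1 kcal/mol at PBE0-D3(BJ)/def2-SVP, 23.5 kcal/mol at PBE0-D3(BJ)/def2-TZVP and 26.1 kcal/mol at ωB97M-V/def2-TZVP.

The reaction energies get their own look. How does the product stand against the two separate molecules? At the geometry's own level the calculation finds a 7.5 kcal/mol reaction energy in electronic energy between the separate, relaxed molecules of the two sides at B3LYP-D3(BJ)/def2-SVP in the gas phase. Next in line I have a 14.8 kcal/mol reaction energy in electronic energy between the separate, relaxed molecules of the two sides at B3LYP/def2-SVP//B3LYP-D3(BJ)/def2-SVP in the gas phase. The third entry is a -0.2 kcal/mol reaction energy in electronic energy between the separate, relaxed molecules of the two sides at PBE0-D3(BJ)/def2-SVP//B3LYP-D3(BJ)/def2-SVP in the gas phase. The fourth is a 2.3 kcal/mol reaction energy in electronic energy between the separate, relaxed molecules of the two sides at PBE0-D3(BJ)/def2-TZVP//B3LYP-D3(BJ)/def2-SVP in the gas phase. The list closes with a 2.0 kcal/mol reaction energy in electronic energy between the separate, relaxed molecules of the two sides at ωB97M-V/def2-TZVP//B3LYP-D3(BJ)/def2-SVP in the gas phase.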